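Let us put the step on the board and read it from the left: `COC(=O)[C@:3]12[C@H](SC)[C@@H](C)[C@H:6]([CH:8]=[CH:2]1)[O:9][C:1]2=O>>COC(=O)[C:3]1=[CH:2][CH:8]=[CH:6][C@H](C)[C@H]1SC.O=[C:1]=[O:9]`.

The forecaster thought that the bridging lactone would split out carbon dioxide.

As drawn, from left to right, this step is a retro-Diels-Alder loss of carbon dioxide from the bicyclic adduct of a 2-pyrone and an alkene.

Let us read the left side atom by atom. Three two-atom bridges join C3 and C6. One bridge is the alkene pair C2 and C8, one is the two saturated carbons that carry the thioether and the methyl group, and one is the lactone unit of C1 and O9. C3 also carries the ester group, so it has no hydrogen. The thioether stands on the carbon next to C3, and the methyl group stands on the carbon next to C6. On the right side the lactone unit has gone as carbon dioxide, and the ring that remains holds a diene with the ester group on C3. Two bonds break: C3-C1 and C6-O9. As drawn, C3-C2 rises to a double bond, C8-C6 rises to a double bond and C2-C8 drops to a single bond. O9-C1 gains double-bond character in the carbon dioxide.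

What could somebody say about the saddle point from these drawings alone? The forecaster reasoned that the great stability of the departing linear molecule should ease the climb. It guessed a figure for the barrier from that thought. The forecaster argued that the ester group on C3 could take up partial radical or anionic character as C3-C1 stretched. It reasoned that the growing C3-C2 double bond would end up conjugated with that ester. The forecaster concluded that the carbon-carbon scission should be comparatively easy to advance. The forecaster argued that the leaving oxygen would stay attached to C1 and would be polarized. It expected C6-O9 to be somewhat shorter at the transition state than the carbon-carbon bond. It guessed a length for each of the two bonds from that picture. The forecaster expected a transition state that would be roughly central, neither clearly early nor late.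

Now we turn to the calculation, which locates a saddle point with a single imaginary frequency of 546i cm-1. The saddle point is s-trans: the non-reacting carbonyl group on C3 has its oxygen on the side of its bond to C3 away from the forming double bond C3-C2.

We take the two breaking bonds one at a time, beginning at the bridgehead that carries the ester group. Along the path we have C3-C1 at 1.55 Å at the reactant end of the path and C3-C1 at 1.86 Å at the transition state. The forecast of 2.20 Å for C3-C1 came out 0.34 Å too long.

The oxygen side of the lactone unit comes next, with C6-O9 at 1.45 Å at the reactant end of the path and C6-O9 at 2.12 Å at the transition state. The forecast of 2.02 Å for C6-O9 came out 0.10 Å too short, which counts as a hit. But the guess that C6-O9 would be shorter than C3-C1 at the transition state does not hold.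

Lengths are one measure, and we want the electrons as well. By bond order is meant the Wiberg bond order in the IAO basis, by charge the IAO charge, at B3LYP-D3(BJ)/def2-SVP. The bond order of C3-C1 at the transition state, 0.53, is larger than that of C6-O9, 0.29.

How do the other bonds stand at that point? Around the ring we find C3-C2 with a bond order of 1.22 at the transition state, C8-C6 with a bond order of 1.38 and C2-C8 with a bond order of 1.50. The departing unit has O9-C1 with a bond order of 1.52.

How far has each breaking bond come? C3-C1 has made 41% of its change in bond order, and C6-O9 has made 68% of its change in bond order. At the transition state, C3-C1 is less advanced than C6-O9. The two breaking bonds have made 55% of their change in bond order on average at the transition state, with a synchronicity of 0.76 at the transition state. The blind forecast that the transition state would be central holds: the transition state is central.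

Looking at the motion itself, C3-C1 makes up 66% of the stretching of the two breaking bonds in the imaginary mode, and C6-O9 makes up 34% of the stretching of the two breaking bonds in the imaginary mode. The path has a single stage.

That leaves the energies. What follows is electronic energy at ωB97M-V/def2-TZVP on geometries from B3LYP-D3(BJ)/def2-SVP in the gas phase wherever nothing else is named, with each barrier counted from the reactant at its lowest located minimum. Comparing the two sides of the step, we get a -7.2 kcal/mol reaction energy in electronic energy between the separate, relaxed molecules of the two sides at ωB97M-V/def2-TZVP//B3LYP-D3(BJ)/def2-SVP in the gas phase.

Now the climb itself, across the functionals and basis sets we have: with the saddle point and the minima on both sides kept as optimised at B3LYP-D3(BJ)/def2-SVP, the barrier in electronic energy above the reactant at its lowest located minimum in the gas phase comes to 28.9 kcal/mol at B3LYP-D3(BJ)/def2-SVP, 28.6 kcal/mol at B3LYP-D3(BJ)/6-31G(d), 36.3 kcal/mol at ωB97X-D/def2-SVP, 34.8 kcal/mol at ωB97X-D/def2-TZVP and 36.4 kcal/mol at ωB97M-V/def2-TZVP. The blind forecast of 30.0 kcal/mol for the barrier in electronic energy above the reactant at its lowest located minimum at ωB97M-V/def2-TZVP//B3LYP-D3(BJ)/def2-SVP in the gas phase came out 6.4 kcal/mol too low.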